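I start with what is drawn, and I read it atom by atom. The chloro member runs as `Cl[C:6]#[N+:3][O-:4].C/[N:5]=[CH:7]/CC(F)(F)F>>C[N:5]1[C:6](Cl)=[N:3][O:4][C@@H:7]1CC(F)(F)F`. One reactant is `Cl[C:6]#[N+:3][O-:4]`. C6 carries a chlorine atom and a triple bond to N3. N3 has a positive formal charge, and O4, bound to N3, has a negative one. The other reactant is `C/[N:5]=[CH:7]/CC(F)(F)F`. N5 carries a methyl group. C7 carries one hydrogen and a methylene group that ends in three fluorine atoms. N5 and C7 share a double bond, and that is the double bond that reacts.

Now what has to happen. I look at the drawn product, `C[N:5]1[C:6](Cl)=[N:3][O:4][C@@H:7]1CC(F)(F)F`. C6 is now bound to N5. O4 is now bound to C7. Those are the two bonds that form. N5, C6, N3, O4 and C7 make up one ring of five atoms. C6-N3 drops to a double bond. N5-C7 drops to a single bond. The formal charges are gone. No atom leaves. Every group that came in is still on its atom: the methyl group on N5, the chlorine on C6, the hydrogen and the side chain on C7. I take that as settled.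

Next, the other members. The trifluoromethyl member brings `[O-][N+]#CC(F)(F)F`. The hydrogen member brings `C#[N+][O-]`. The vinyl member brings `C=CC#[N+][O-]`. The partner on the other side stays `C/N=C/CC(F)(F)F` in all four. The same bonds are made in each, and in each the reacting atoms form a ring of five atoms at the transition state. Ring size gives me no way to sort them.

So the one difference is the group on C6. It sits directly on a reacting atom, the carbon that takes up N5. From that group, O4 lies further off, by way of C6 and N3. I sort the members by the atom bound to C6. Chlorine stands there in the chloro member and hydrogen in the hydrogen member. Carbon stands there in the other two. In the trifluoromethyl member that carbon bears three fluorine atoms. In the vinyl member it has a double bond to a methylene end. That gives me three groups as drawn: one with a halogen, one with hydrogen, and two with carbon.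

Two questions are open. How high is the barrier for each member? What else changes from member to member along with it?

I turn to energies. Unless something else is named, an energy here is an electronic energy at ωB97M-V/def2-TZVP on geometries from B3LYP-D3(BJ)/def2-SVP in the gas phase, and a barrier is counted from the separated molecules. I begin with the chlorine and the fluorinated carbon on C6. Here the calculation says that the barrier in electronic energy above the separated molecules at ωB97M-V/def2-TZVP//B3LYP-D3(BJ)/def2-SVP in the gas phase for the chloro member, 7.6 kcal/mol, and that for the trifluoromethyl member, 8.5 kcal/mol, are about the same. Then I take the remaining two groups. As computed, the barrier in electronic energy above the separated molecules at ωB97M-V/def2-TZVP//B3LYP-D3(BJ)/def2-SVP in the gas phase for the hydrogen member, 13.1 kcal/mol, is higher than that for the vinyl member, 8.8 kcal/mol. The four members span a range of 5.5 kcal/mol between the lowest and the highest value of the barrier in electronic energy above the separated molecules at ωB97M-V/def2-TZVP//B3LYP-D3(BJ)/def2-SVP in the gas phase in the series.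

Now I go to the transition state itself and ask how far the bonds have come. By bond order is meant the Wiberg bond order in the IAO basis, at B3LYP-D3(BJ)/def2-SVP. For all of them at once, the transition state is early in all four members. I take the chloro and trifluoromethyl members as a pair. On average the two forming bonds stand at 20% of their change in bond order at the transition state of the chloro member, and on average the two forming bonds stand at 20% of their change in bond order at the transition state of the trifluoromethyl member. I do the same for the remaining pair. On average the two forming bonds stand at 23% of their change in bond order at the transition state of the hydrogen member, and on average the two forming bonds stand at 23% of their change in bond order at the transition state of the vinyl member.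

Distances come next, one bond at a time. In the optimised structures, in rising order of the length of C6-N5 at the transition state: the trifluoromethyl member, 1.93 Å; the hydrogen member, 2.00 Å; the vinyl member, 2.04 Å, and the chloro member, 2.06 Å, about the same. For the other new bond, in rising order of the length of O4-C7 at the transition state: the vinyl member, 2.45 Å; the hydrogen member, 2.53 Å, and the chloro member, 2.55 Å, about the same; the trifluoromethyl member, 3.02 Å. Does the O4-C7 distance go along with the barrier?

Among the four members, in two of the three pairs that differ in both, the lower barrier in electronic energy above the separated molecules at ωB97M-V/def2-TZVP//B3LYP-D3(BJ)/def2-SVP in the gas phase goes with the longer O4-C7 distance at the transition state, in the other one with the shorter: the two do not go one way together; in one further pair the barrier differs though that distance does not.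

I look at the trifluoromethyl member alone now. At the transition state of the trifluoromethyl member, O4-C7 is less advanced than C6-N5. How evenly do the bonds change in each member? For this one the calculation assigns a synchronicity of 0.37 at the transition state of the trifluoromethyl member. Beside it I put a synchronicity of 0.70 at the transition state of the chloro member. The pair that remains has a synchronicity of 0.66 at the transition state of the hydrogen member and a synchronicity of 0.72 at the transition state of the vinyl member.

One quantity is left, and it compares the two ends of the reaction as drawn. Now the reaction energies. In the calculation, in rising order of the reaction energy in electronic energy between the separate, relaxed molecules of the two sides at ωB97M-V/def2-TZVP//B3LYP-D3(BJ)/def2-SVP in the gas phase: the chloro member, -54.9 kcal/mol; the trifluoromethyl member, -49.5 kcal/mol; the vinyl member, -45.1 kcal/mol, and the hydrogen member, -44.5 kcal/mol, about the same. Does the reaction energy go along with the barrier here?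

Among the four members, in every pair that differs in both, the lower barrier in electronic energy above the separated molecules at ωB97M-V/def2-TZVP//B3LYP-D3(BJ)/def2-SVP in the gas phase goes with the lower reaction energy between the separate, relaxed molecules of the two sides; in one further pair the barrier differs though the reaction energy does not.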